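`Cl[C:3](=[CH2:2])[CH:5]=[O:6].C1C[CH:4]=[CH:8]1>>Cl[C:3]1=[CH:5][O:6][C@@H:4]2CC[C@@H:8]2[CH2:2]1` is the chloro member, and `CC[C:3](=[CH2:2])[CH:5]=[O:6].C1C[CH:4]=[CH:8]1>>CC[C:3]1=[CH:5][O:6][C@@H:4]2CC[C@@H:8]2[CH2:2]1` is the ethyl member. Read from left to right, both reactions drawn here are of one class: each is a hetero-Diels-Alder reaction of a heterodiene with an alkene.

The single change between the two structures is the group on C3: a chlorine atom in the chloro member, an ethyl group in the ethyl member. In each member this carbon belongs to a conjugated aldehyde, the heterodiene, whose four-atom chain runs C2, C3, C5, O6: the terminal methylene carbon C2 is double-bonded to C3, and the aldehyde carbon C5 is double-bonded to O6. The partner in both reactions is cyclobutene, a four-membered carbon ring whose one double bond joins C4 and C8. Two bonds form, C2-C8 and O6-C4, and no bond breaks outright. C2-C3, C5-O6 and C8-C4 each drop to a single bond, and C3-C5 rises to a double bond. The varied group stands on an atom that forms neither new bond, directly next to C2, which forms C2-C8. Each product is bicyclic: a six-membered ring of C2, C3, C5, O6, C4 and C8, fused along C4-C8 to a four-membered ring, with the chlorine atom or the ethyl group on C3.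

Each structure is optimised at B3LYP-D3(BJ)/def2-SVP, and the harmonic frequencies are computed on it at the same level; the level and the medium stay the same throughout: B3LYP-D3(BJ)/def2-SVP, in the gas phase; gaps of 1.0 kcal/mol or less are left uncalled; the zero of both barriers is the separated molecules; to get the zero-point-corrected energy, the harmonic vibrations' zero-point energy is added to the electronic energy. In electronic energy the barrier is 11.9 kcal/mol for the chloro member and 16.7 kcal/mol for the ethyl member; the chloro member's is the lower by 4.8 kcal/mol. For the chloro member the barrier in the zero-point-corrected energy is 13.7 kcal/mol, for the ethyl member it is 18.2 kcal/mol; the chloro member's is the lower by 4.5 kcal/mol. With the change of the kind of energy the chloro member's barrier moves by +1.8 kcal/mol and the ethyl member's by +1.5 kcal/mol: the gap (the ethyl member's barrier less the chloro member's) goes from +4.8 kcal/mol to +4.5 kcal/mol and so moves by 0.3 kcal/mol. With 110 pairs of 138 reactions of this class counted, the median size of a barrier's move is 1.7 kcal/mol, that of a gap's move 0.2 kcal/mol; 0.2 kcal/mol or less holds for eight of ten gaps; 65 of the pairs have a gap that is called in electronic energy: in the zero-point-corrected energy the order is kept in 64 of these, turned round in none and too close to call in 1; this pair is among those counted. As for a further pair of this class, the gap in electronic energy stands for the gap in the zero-point-corrected energy, give or take 0.2 kcal/mol in eight cases of ten; a barrier by itself moves by 1.7 kcal/mol in the median, at least twice as far as a gap (0.2 kcal/mol); none of these numbers says how accurate the harmonic treatment is. For this pair the gap's move is 0.3 kcal/mol: beyond the 0.2 kcal/mol of eight in ten; the chloro member has the lower barrier in electronic energy and in the zero-point-corrected energy alike: the order holds.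

How often such an estimate holds was counted on some computed cases of the class; for further cases it may hold less often.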